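Which bonds change in the step `c1(n(c2c(n1)n([c:4]([nH:3]c2=O)=[O:6])CCCC)CC)CSc1nc([nH]n1)N.C[OH:2]>>C(Sc1n[nH]c(N)n1)c1n(CC)c2c([n:3][c:4](n(CCCC)c2n1)[OH:6])=O.C[OH:2]`, what does its transition state look like, and how high is the barrier?

O6-H2 and H3-O2 have to form; N3-H3 and H2-O2 have to break. The drawing shows a proton shift from a nitrogen to the oxygen of the carbonyl group beside it, with methanol carrying the proton. The substrate is built from a six-membered ring fused to a five-membered ring. N3 stands between two carbonyl carbons, one of them C4, which bears O6. C4 is also bonded to the ring nitrogen that carries the butyl group. The ethyl group and the sulfur-linked side chain stand on the five-membered ring. H2 sits on O2 of the methanol. In the product, O6 bears the former H2 as a hydroxyl group, N3 has lost H3, and the former H3 sits on O2 of a methanol. C4-O6 drops to a single bond.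

How long are the four changing bonds at the saddle point? Which of the two new oxygen-hydrogen bonds is shorter there, and what do C4-N3 and C4-O6 look like?

In the reactant, the optimised structure shows an N3-H3 distance of 1.02 Å at the reactant end of the path and H2-O2 at 0.97 Å at the path's start. The saddle point shows an O6-H2 length of 1.25 Å and H3-O2 at 1.14 Å and N3-H3 at 1.38 Å and H2-O2 at 1.18 Å. Of the two new bonds, O6-H2 in the transition state, 1.25 Å, is longer than H3-O2, 1.14 Å. In the product, the computation finds O6-H2 of length 1.00 Å at the product end of the path and H3-O2 at 0.98 Å in the path's last minimum.

Wiberg bond orders were taken from GFN2-xTB. The forming bonds appear as O6-H2 with a bond order of 0.37 in the transition state and H3-O2 with a bond order of 0.54. The breaking bonds appear as N3-H3 with a bond order of 0.31 and H2-O2 with a bond order of 0.46. Around the carbonyl carbon, the saddle point has C4-N3 with a bond order of 1.33 and C4-O6 with a bond order of 1.33.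

How large is the barrier, and what is the reaction energy? Both energies and geometries were computed with a neural network potential, OrbMol v2. The potential approximates ωB97M-V with def2-TZVPD. Each electronic energy includes a correction from a small network taught on related steps at the potential's target DFT level. The scale is gas-phase free energy (298 K, 1 atm, low modes after Grimme), from the two partners' complex. The computation shows a barrier of 16.0 kcal/mol. For the step as drawn, it gives a 12.9 kcal/mol reaction energy, between the minima at either end, the products lying together as one complex. Only one starting conformer and arrangement of the partners was followed. Thermal terms stem from the uncorrected potential.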